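`FC(F)(F)OC[C:6](COC(F)(F)F)=[O+:3][O-:2].C[OH:9]`

C6-O9 and O2-H9 have to form and O9-H9 has to break in `FC(F)(F)OC[C:6](COC(F)(F)F)=[O+:3][O-:2].C[OH:9]>>C[O:9][C:6](COC(F)(F)F)(COC(F)(F)F)[O:3][OH:2]`. The step drawn here, read from left to right, is a gas-phase addition of the O-H bond of a single water or alcohol molecule across a carbonyl oxide.

I take the left side apart. C6 is the central carbon, and it carries two identical arms, each a methylene group bound to a trifluoromethoxy oxygen. C6 is double-bonded to O3. O3 carries the formal plus charge and is joined to O2, which carries the formal minus charge. The partner is methanol: O9 holds a methyl group and H9.

Now the right side. C6 has four single bonds: to O9, to O3 and to the two arms. O3 is joined to O2, and O2 carries the former H9. C6-O3 drops to a single bond. The formal charges are gone. H9 leaves O9 and ends on O2. The arms on C6 and the methyl group on O9 are untouched in the drawing.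

Those are the structures, and I hold to them. Next I walk the path from the reactant end. I need a scale for it. Unless something else is named, an energy here is an electronic energy at B3LYP-D3(BJ)/def2-SVP in the gas phase, and a barrier is counted from the complex of the two partners. By bond order is meant the Wiberg bond order in the IAO basis, by charge the IAO charge.

On the computed path I watch C6-O9, O2-H9 and O9-H9. 26% into the stretch of the path in which the bonds change, the electronic energy at B3LYP-D3(BJ)/def2-SVP in the gas phase stands at 6.6 kcal/mol above the complex of the two partners; C6-O9 is 2.08 Å long (bond order 0.26), O2-H9 is 1.56 Å long (0.21), O9-H9 is 1.04 Å long (0.66).

Where does the transition state lie? The transition state lies at 33% of the stretch of the path in which the bonds change. How high is that saddle point? The calculation finds a barrier in electronic energy above the complex of the two partners at B3LYP-D3(BJ)/def2-SVP in the gas phase that comes to 6.9 kcal/mol. The other method in the calculation gives a barrier in electronic energy above the complex of the two partners at ωB97M-V/def2-TZVP//B3LYP-D3(BJ)/def2-SVP in the gas phase that comes to 7.2 kcal/mol.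

How far have the bond changes come there? Judged by how far the bond changes have come at the transition state, 26% on average (under 40% early, over 60% late), the transition state is early; the per cent of the stretch says where it lies on the way, which is another measure. And how do O2-H9 and O9-H9 compare at that saddle point? At the transition state, O2-H9 and O9-H9 are about equally far along.

Do O2-H9 and O9-H9 change together or one after the other along the path? Along the path O2-H9 and O9-H9 change together. Where does each of the three bonds reach the midpoint of its change? C6-O9 reaches half of its change at 43% of the stretch of the path in which the bonds change, O2-H9 reaches half of its change at 43% of that stretch, and O9-H9 reaches half of its change at 44% of that stretch.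

I check C6-O9, O2-H9 and O9-H9 once more. 96% into the stretch of the path in which the bonds change, the electronic energy at B3LYP-D3(BJ)/def2-SVP in the gas phase stands at 27.0 kcal/mol below the complex of the two partners; C6-O9 is 1.44 Å long (bond order 0.93), O2-H9 is 0.98 Å long (0.80), O9-H9 is 1.83 Å long (0.07). At 96% of that stretch the path is not yet at its end: the energy there lies 6.2 kcal/mol above the minimum at the product end of the path. The step comes out with a -33.2 kcal/mol reaction energy in electronic energy between the minima at the two ends of the path at B3LYP-D3(BJ)/def2-SVP in the gas phase.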